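Two bonds have to break in the reaction `O=[c:4]1[o:3][c:5](-c2ccccc2)[n:8][n:9]1-c1ccc(Cl)cc1>>O=[C:4]=[O:3].Clc1ccc([N-:9][N+:8]#[C:5]c2ccccc2)cc1`: C5-O3 and N9-C4. No new bond forms between atoms that were apart, and all atoms of the reactant reappear in the two products, so the step is a fragmentation of one molecule into two. The reactant is a five-membered ring of two carbons, two nitrogens and one oxygen, with an exocyclic carbonyl oxygen on one of the carbons. That carbonyl oxygen stands on C4, a phenyl group stands on C5, and a para-chlorophenyl group stands on N9. Both broken bonds belong to the ring, and C4 and O3 are neighbours in it, so the two breaks cut the ring into two segments: C4 with O3, and the chain C5, N8, N9. The segment with C4 keeps its carbonyl oxygen and leaves as carbon dioxide, where C4-O3 rises to a double bond. In the other segment, N8 and N9 stay bonded to each other, and both benzene rings stay on their atoms as drawn. C5-N8 is drawn as a double bond in the reactant and as a triple bond in the open chain. That chain is a nitrile imine: N8 carries a formal positive charge, N9 a formal negative charge, and C5 has the phenyl group and N8 as its two neighbours. Read in reverse, the drawn equation is the addition of this chain across a carbon-oxygen double bond of carbon dioxide, with C5 joining O3 and N9 joining C4. Both breaks belong to the same step, and what remains to ask is how high its saddle point stands. Each number in a solvent rests on single points at the gas-phase geometries, in electronic energy at B3LYP-D3(BJ)/def2-SVP, and is set against the gas phase; the barrier is counted from the minimum at the reactant end of the path; up to 0.5 kcal/mol counts as about the same. For the loss of carbon dioxide, the calculation arrives at a barrier of 53.4 kcal/mol in the gas phase. For acetonitrile, the conductor-like model lowers the barrier by 2.8 kcal/mol; SMD lowers it by 2.5 kcal/mol. For toluene, the conductor-like model lowers the barrier by 1.4 kcal/mol; SMD lowers it by 1.1 kcal/mol. Of the two solvents in the conductor-like model, acetonitrile gives the lower barrier, by 1.4 kcal/mol. Charges are IAO charges. The labelled atoms are the ring atoms of the drawn reactant, C4, O3, C5, N8 and N9, and the bonds that change at them are C5-O3 and N9-C4, which break, C4-O3, which rises to a double bond, and C5-N8, drawn as a triple bond in the open chain. Signs aside, the labelled atoms bear about as much charge at the transition state as at the reactant end of the path. Take 100 steps computed alike whose labelled atoms bear about as much charge, signs aside, at the transition state: acetonitrile in the conductor-like model lowers the barrier in 46 of them, leaves it about the same in 36 and raises it in 18; this step is among the 46 with the lower barrier; in SMD acetonitrile lowers this step's barrier.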